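Which bonds have to be made, and which broken? Read them off the reaction in front of you: `CC[C:3](C)=[C:2]=O.C1C[CH:7]=[CH:6]1>>CC[C@:3]1(C)[C:2](=O)[C@@H:6]2CC[C@H:7]12`. As drawn, from left to right, this step is a [2+2] cycloaddition of a ketene with an alkene to a cyclobutanone. Two bonds form, C3-C7 and C2-C6. And what do you lose on the way across? C3-C2 drops to a single bond, and C6-C7 drops to a single bond. Now take the molecules one at a time. On the left you have the ketene `CC[C:3](C)=[C:2]=O`, in which C3 carries a methyl group and an ethyl group and C2 carries the oxygen. Its partner is the cyclobutene `[CH:7]1=[CH:6]CC1`, a four-membered carbon ring with one double bond and two methylene groups. C6 and C7 are the alkene carbons of that partner, each with one hydrogen. On the right stands a single molecule, `CC[C@:3]1(C)[C:2](=O)[C@@H:6]2CC[C@@H:7]21`, a bicyclic ketone of two four-membered rings that share one bond. Which bond do they share? You will find it is C6-C7. The new ring runs through C3, C2, C6 and C7. What does C3 hold on this side? You count four carbon neighbours: the methyl group, the ethyl group, C2 and C7. The product is drawn with a defined configuration at C3, C6 and C7. A reaction energy is the difference between the separate, relaxed molecules of the two sides; electronic energies in the gas phase are used throughout; both levels are run on one set of geometries, from B3LYP-D3(BJ)/def2-SVP. At B3LYP-D3(BJ)/def2-SVP this step's reaction energy is -33.2 kcal/mol; at B3LYP-D3(BJ)/def2-TZVP it is -26.6 kcal/mol, a shift of +6.6 kcal/mol. Over 85 counted steps of this class, the shift has its median at +6.3 kcal/mol; +5.6 kcal/mol to +7.1 kcal/mol holds eight of ten; this step is among those counted and lies inside that span. With a further step of this class in hand, add 6.3 kcal/mol to the value at B3LYP-D3(BJ)/def2-SVP, and the result estimates its reaction energy at B3LYP-D3(BJ)/def2-TZVP, give or take 0.8 kcal/mol, that span's farthest reach from its median; the margin tells how well the one level can stand in for the other in this class, not how accurate either is. On this step: -33.2 kcal/mol plus 6.3 kcal/mol gives -26.9 kcal/mol; the calculation at B3LYP-D3(BJ)/def2-TZVP has -26.6 kcal/mol; the difference, 0.3 kcal/mol, is inside the margin. This step's reaction energy is better taken from ωB97M-V/def2-TZVP, which on the same geometries gives -34.0 kcal/mol.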